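Note to self: what "the barrier" means for this step. Reaction as drawn, `CC(C)([N+](=O)[O-])[C:1]#[CH:4].C[S:9][OH:5]>>CC(C)([N+](=O)[O-])/[CH:1]=[CH:4]/[S@@:9](C)=[O:5]`: C1 is the inner alkyne carbon, and the carbon next to it carries two methyl groups and a nitro group. C4 is the outer alkyne carbon and carries one hydrogen. On the other partner, S9 carries a methyl group and O5, and O5 carries H5. Reading the two sides against each other, C1-H5 and C4-S9 are new bonds and O5-H5 breaks, while C1-C4 is drawn triple on the left and double on the right, and S9-O5 goes from single to double. The step drawn here, read from left to right, is a syn addition of a sulfenic acid to an alkyne over five centres, giving the vinyl sulfoxide.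

How high is the saddle point? Which kind of energy does that number belong to, and which zero? Convention for these notes: energies are given in electronic energy at ωB97M-V/def2-TZVP//B3LYP-D3(BJ)/def2-SVP in the gas phase, unless something else is named, and a barrier is counted from the separated molecules. On that footing the step has a barrier of 10.6 kcal/mol in electronic energy above the separated molecules at ωB97M-V/def2-TZVP//B3LYP-D3(BJ)/def2-SVP in the gas phase.

Now the kinds of energy, one at a time. With zero-point energy included, the calculation has a barrier of 10.0 kcal/mol in electronic energy with zero-point energy above the separated molecules at ωB97M-V/def2-TZVP//B3LYP-D3(BJ)/def2-SVP in the gas phase. Enthalpy comes next, with a barrier of 9.4 kcal/mol in enthalpy above the separated molecules at ωB97M-V/def2-TZVP//B3LYP-D3(BJ)/def2-SVP in the gas phase. The free energy of activation is the difference in free energy between the saddle point and the starting state, and it is the quantity that enters a rate expression. The harmonic treatment gives a barrier of 22.1 kcal/mol in free energy (harmonic, 1 atm) above the separated molecules at ωB97M-V/def2-TZVP//B3LYP-D3(BJ)/def2-SVP in the gas phase. Then the low modes: treated after Grimme, they leave a barrier of 23.0 kcal/mol in free energy (low modes after Grimme, 1 atm) above the separated molecules at ωB97M-V/def2-TZVP//B3LYP-D3(BJ)/def2-SVP in the gas phase. Standard state next. Harmonic again, the other standard state brings a barrier of 20.2 kcal/mol in free energy (harmonic, 1 M) above the separated molecules at ωB97M-V/def2-TZVP//B3LYP-D3(BJ)/def2-SVP in the gas phase. The same standard state with the Grimme low modes brings a barrier of 21.1 kcal/mol in free energy (low modes after Grimme, 1 M) above the separated molecules at ωB97M-V/def2-TZVP//B3LYP-D3(BJ)/def2-SVP in the gas phase.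

One question is still open: from where is the count taken? Everything so far starts at the separated molecules. The two partners also form a complex, and that minimum at the reactant end of the path is a zero of its own. From it the calculation finds a barrier of 16.5 kcal/mol in electronic energy above the complex of the two partners at ωB97M-V/def2-TZVP//B3LYP-D3(BJ)/def2-SVP in the gas phase. In free energy, the same zero gives a barrier of 17.2 kcal/mol in free energy (harmonic, 1 atm) above the complex of the two partners at ωB97M-V/def2-TZVP//B3LYP-D3(BJ)/def2-SVP in the gas phase. With the low modes after Grimme, it gives a barrier of 16.3 kcal/mol in free energy (low modes after Grimme, 1 atm) above the complex of the two partners at ωB97M-V/def2-TZVP//B3LYP-D3(BJ)/def2-SVP in the gas phase.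

Where does the step lead? The path ends with a reaction energy of -19.3 kcal/mol in electronic energy between the minima at the two ends of the path at B3LYP-D3(BJ)/def2-SVP in the gas phase. The step has a reaction energy of -27.9 kcal/mol in electronic energy between the minima at the two ends of the path at ωB97M-V/def2-TZVP//B3LYP-D3(BJ)/def2-SVP in the gas phase.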